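`CCC(=O)c1cccc[c:4]1[O:8]/[C:7](C)=[N:9]/C`

Both reactions start from the same core. A benzene ring carries O8 on its carbon C4; O8 is bonded to C7; C7 bears a methyl group and a double bond to N9; N9 bears a methyl group of its own. In both, C4-N9 forms and C4-O8 breaks, C7-N9 drops to a single bond and O8-C7 rises to a double bond, all in the same step. The ring passes from oxygen to nitrogen, as in `CCC(=O)c1cccc[c:4]1[O:8]/[C:7](C)=[N:9]/C>>CCC(=O)c1cccc[c:4]1[N:9](C)[C:7](C)=[O:8]`.

One group differs. In `CCC(=O)c1cccc[c:4]1[O:8]/[C:7](C)=[N:9]/C` the ring carbon next to C4 carries a propanoyl group; in `C/[N:9]=[C:7](\C)[O:8][c:4]1ccccc1C1CC1` the same ring carbon carries a cyclopropyl group. That carbon keeps all its bonds through the reaction, and its neighbour C4 is the atom where one bond is exchanged for another. The group sits next to a reacting atom and on none itself.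

What does this one group do to the height of the barrier? For the energies in what follows, the level is ωB97M-V/def2-TZVP//B3LYP-D3(BJ)/def2-SVP in the gas phase and the energies are given in electronic energy, unless something else is named; a barrier is counted from the reactant at its lowest located minimum. Going from the propanoyl member to the cyclopropyl member raises the barrier in electronic energy above the reactant at its lowest located minimum at ωB97M-V/def2-TZVP//B3LYP-D3(BJ)/def2-SVP in the gas phase by 7.6 kcal/mol, from 34.4 kcal/mol to 42.0 kcal/mol. Beside this pair the calculation has a second one: the barrier in electronic energy above the reactant at its lowest located minimum at B3LYP-D3(BJ)/def2-SVP in the gas phase for the propanoyl member, 33.7 kcal/mol, is lower than that for the cyclopropyl member, 41.3 kcal/mol.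

What do the two transition states look like? Here the charges are IAO charges and the bond orders are of Wiberg's kind, in the IAO basis, at B3LYP-D3(BJ)/def2-SVP. The group stands beside C4, and C4 holds both the bond that forms and the bond that breaks. Which of C4-N9 and C4-O8 has come further? At C4, C4-N9 is further along than C4-O8 at the transition state of the propanoyl member. How far have the two bonds come on average in each member? The mean share of their change in bond order that the two forming and breaking bonds have made at the transition state of the propanoyl member, 43%, and that at the transition state of the cyclopropyl member, 46%, are about the same. And where on the path does each transition state lie? The transition state is central in both members.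

How evenly do the bonds change? The synchronicity at the transition state of the propanoyl member, 0.68, is smaller than that at the transition state of the cyclopropyl member, 0.92.

What charge do the reacting atoms carry at these points? O8 is the atom leaving C4, and N9 is the atom arriving there. For those two, the charge on O8 at the transition state of the cyclopropyl member, -0.40 e, is more negative than that at the transition state of the propanoyl member, -0.35 e, and the charge on N9 at the transition state of the cyclopropyl member, -0.23 e, is more negative than that at the transition state of the propanoyl member, -0.20 e.

Where does each reaction end? The products `CCC(=O)c1cccc[c:4]1[N:9](C)[C:7](C)=[O:8]` and `C[C:7](=[O:8])[N:9](C)[c:4]1ccccc1C1CC1` each have N9 bonded to C4, to C7 and to a methyl group, with O8 double-bonded to C7. The reaction energy in electronic energy between the separate, relaxed molecules of the two sides at ωB97M-V/def2-TZVP//B3LYP-D3(BJ)/def2-SVP in the gas phase for the cyclopropyl member, -20.0 kcal/mol, is lower than that for the propanoyl member, -18.9 kcal/mol.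

One atom remains, the ring carbon that stands beside the varied group. The charge on C4 at the transition state of the propanoyl member, 0.28 e, is more positive than that at the transition state of the cyclopropyl member, 0.24 e. Does the charge on C4 at the transition state go along with the barrier in this pair? In this pair the lower barrier in electronic energy above the reactant at its lowest located minimum at ωB97M-V/def2-TZVP//B3LYP-D3(BJ)/def2-SVP in the gas phase goes with the more positive charge on C4 at the transition state.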